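On seeing `C[NH:6][C:2]#N.C[C:9](C)=[CH:8]N>>C[C:9](C)([C:2]#N)[CH:8](N)[NH:6]C`, the forecaster thought of the enamine carbon C9 meeting the electrophilic nitrile carbon C2 of a cyanamide. The two sides of the arrow show what has to change: C2-C9 forms, N6-C8 forms, N6-C2 breaks and C9-C8 drops to a single bond. The methylamino group thus moves from C2 to C8, and the cyano group ends up on C9.

The forecaster pictured C2, N6, C8 and C9 as a closed four-membered array at the transition state. It argued that a purely pericyclic route would be disfavored for such an array, so the step should lean heavily on polar character. The forecaster reasoned that C9 would push electron density into C2 and that N6 would attack C8 as that carbon took on iminium character. The forecaster assumed that the two methyl groups on C9 would make that carbon a stronger nucleophile. The bond between N6 and C2 was thought to carry double-bond character from the cyano group, and the forecaster judged that this would make it costly to break. It expected the four-centre geometry to deny good overlap to both forming bonds. The forecaster concluded that the barrier would exceed what a simple addition needs. The forecaster reasoned that N6-C2 would have to be largely broken before the new amino centre at C8 was complete, so the transition state should be late, with both forming bonds already fairly short. It expected C2-C9 to be the shorter of the two forming bonds, since carbon-carbon bond formation should lead the process.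

Partner A is `C[NH:6][C:2]#N`, which bears C2 and N6, and partner B is `C[C:9](C)=[CH:8]N`, which bears C8 and C9. Following the path from the complex to the product, along the path the bonds change in one stage. The saddle point on this path has a single imaginary frequency of 354i cm-1.

Start with the new carbon-carbon bond. The product side of the path has a C2-C9 distance of 1.47 Å at the product end of the path. The optimised structure has a C2-C9 distance of 1.61 Å at the transition state. The forecast of 2.00 Å for C2-C9 came out 0.39 Å too long.

Now the new bond to nitrogen. The calculation ends the path with an N6-C8 distance of 1.46 Å at the product end of the path. At the saddle the computed geometry holds an N6-C8 distance of 2.12 Å at the transition state. The forecast of 2.05 Å for N6-C8 came out 0.07 Å too short, which counts as a hit.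

The remaining bond is N6-C2. It goes from an N6-C2 distance of 1.33 Å at the reactant end of the path to an N6-C2 distance of 1.53 Å at the transition state.

Bond orders come next. Charges are IAO charges and bond orders are Wiberg bond orders in the IAO basis, at B3LYP-D3(BJ)/def2-SVP. How far has each bond come? The computed structure shows a C2-C9 bond order of 0.77 at the transition state, an N6-C8 bond order of 0.37 and an N6-C2 bond order of 0.80. Set against the product values, C2-C9 has covered 76% of the way to its product bond order, N6-C8 has covered 37% of the way to its product bond order, and N6-C2 has covered 34% of the way to its product bond order. The three forming and breaking bonds have made 49% of their change in bond order on average. The blind forecast that the transition state would be late does not hold: this is a central transition state.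

What about the sequence along the path? Along the path C2-C9 changes before N6-C8, and along the path C2-C9 changes before N6-C2. The motion at the saddle point itself is a separate question, and the imaginary mode answers it: N6-C8 makes up 81% of the stretching of the three forming and breaking bonds in the imaginary mode, C2-C9 makes up 9% of the stretching of the three forming and breaking bonds in the imaginary mode and N6-C2 makes up 10% of the stretching of the three forming and breaking bonds in the imaginary mode.

Charge moves between the two molecules as well. In the calculation, partner A has taken up 0.36 e of charge at the transition state, and partner B has given up 0.36 e of charge at the transition state. Atom by atom, C8 goes from a charge of -0.07 e on C8 at the reactant end of the path to a charge of 0.09 e on C8 at the transition state.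

That leaves the energies, starting with the price of bending both molecules into this geometry. Barriers are counted from the complex of the two partners; unless something else is named they are given in electronic energy, in the gas phase, at ωB97M-V/def2-TZVP//B3LYP-D3(BJ)/def2-SVP. The bill is split unevenly: the electronic distortion energy of partner A at B3LYP-D3(BJ)/def2-SVP in the gas phase, 43.3 kcal/mol, is larger than that of partner B, 24.0 kcal/mol. The 43.3 kcal/mol of electronic energy to distort partner A, the 24.0 kcal/mol of electronic energy to distort partner B and the electronic interaction energy of -30.1 kcal/mol between them add up to the barrier of 37.2 kcal/mol in electronic energy above the separated molecules at B3LYP-D3(BJ)/def2-SVP in the gas phase. The same structures also give a 42.9 kcal/mol barrier in electronic energy above the complex of the two partners at B3LYP-D3(BJ)/def2-SVP in the gas phase. One caution: in a basis of this size each partner borrows the other's basis functions once the two are close, which lowers the complex and the transition state by a few kcal/mol against the separated molecules (basis-set superposition).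

Over the whole step, the calculation arrives at a reaction energy in electronic energy between the minima at the two ends of the path at ωB97M-V/def2-TZVP//B3LYP-D3(BJ)/def2-SVP in the gas phase that comes to -19.3 kcal/mol.

The last question is how two further methods price the climb. The first comes to a 47.8 kcal/mol barrier in electronic energy above the complex of the two partners at M06-2X/def2-TZVP//B3LYP-D3(BJ)/def2-SVP in the gas phase. The second comes to a 45.6 kcal/mol barrier in electronic energy above the complex of the two partners at ωB97M-V/def2-TZVP//B3LYP-D3(BJ)/def2-SVP in the gas phase. The blind forecast of 38.0 kcal/mol for the barrier in electronic energy above the complex of the two partners at ωB97M-V/def2-TZVP//B3LYP-D3(BJ)/def2-SVP in the gas phase came out 7.6 kcal/mol too low.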